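Note for later, this one starts from a substituted furan: `N[c:7]1o[cH:1][c:3](O)[c:5]1O>>N[C@:7]12O[C@H:1]1[C:3](O)=[C:5]2O`. C7 carries the amino group, C5 and C3 carry one hydroxyl group each, and C1 carries a hydrogen. What changes in this step is this: a carbon-carbon bond forms, an aromatic carbon-carbon bond becomes a double bond, two aromatic carbon-carbon bonds become single bonds and two aromatic carbon-oxygen bonds become single bonds; the class of this step holds steps that start from one molecule, taken from a public data set and computed anew, that share one pattern of such changes with it. In the steps of one class the same bonds change and the same ones share an atom; the members have at most 10 non-hydrogen atoms. The reactant has a single five-membered ring of one oxygen and four carbons, with C7 and C1 both bonded to that oxygen and C3 and C5 lying between them on the carbon side. C7 and C1 share no bond in the reactant. The new bond is C7-C1, and it closes across the ring oxygen. C7-C5 drops to a single bond, C3-C1 drops to a single bond, and C5-C3 rises to a double bond. The product is bicyclic: a three-membered ring of C7, C1 and the oxygen, fused along C7-C1 to a four-membered carbon ring of C7, C1, C3 and C5 that holds the double bond. C7 now bears the amino group, the oxygen, C1 and C5, with no hydrogen; C1 bears its hydrogen, the oxygen, C7 and C3. Each of these two carbons is drawn as a stereocentre. C3 and C5 are now the two alkene carbons, each with its hydroxyl group. B3LYP-D3(BJ)/def2-SVP for energies, geometries and harmonic frequencies alike, an ideal gas at 298.15 K and 1 atm; in this class one molecule passes through the saddle point, and barriers count from the minimum at the reactant end of the path. A free energy of activation holds more than the electronic barrier: the changes in zero-point energy and thermal enthalpy, and the entropy change times minus the temperature. This step has an electronic barrier of 78.9 kcal/mol; in free energy it stands at 76.5 kcal/mol: a correction of -2.4 kcal/mol. Among 57 steps of this class the correction runs from -3.5 kcal/mol to -1.8 kcal/mol in four cases of five, with -2.7 kcal/mol as its median; the step told here lies inside that range. Taking 2.7 kcal/mol off the electronic barrier of each of these steps gave the one in free energy to within 0.9 kcal/mol in at least four cases in five: the margin to keep. Here: 78.9 kcal/mol less 2.7 kcal/mol leaves 76.2 kcal/mol, against 76.5 kcal/mol computed: 0.3 kcal/mol apart, inside the margin.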